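The opening thought on seeing `Clc1ccc(/[CH:2]=[S+:7]/[O-:8])cc1.Br[C:6]#[CH:3]>>Clc1ccc([C@H:2]2[S:7][O:8][C:6](Br)=[CH:3]2)cc1` is that C2 and O8, the two ends of the chain through S7, must each reach a carbon of the triple bond. As drawn, from left to right, this step is a 1,3-dipolar cycloaddition of a sulfine (a thiocarbonyl oxide) to an alkyne. Partner A is `[O-:8]/[S+:7]=[CH:2]/c1ccc(Cl)cc1`, which bears C2, S7 and O8, and partner B is `[CH:3]#[C:6]Br`, which bears C3 and C6. C2-C3 forms and O8-C6 forms, and the ring of the product holds five atoms: C2, S7, O8, C6 and C3.

The forecaster reasoned that C2 had the larger frontier-orbital weight and that the unsubstituted C3 was the more accessible terminus. It concluded that C2-C3 should be the more advanced bond at the transition state. O8-C6 was expected to trail, because O8 should be the harder, less polarizable terminus. The bromine on C6 was thought to weaken the electrophilic pull at that site. The forecaster inferred that C2-C3 would be the shorter of the two distances at the transition state and O8-C6 the longer. For the barrier, the forecaster judged the sulfine a reasonably reactive dipole and the alkyne only mildly activated. It reasoned that the conjugation of the chloroaryl group would be partly given up. It also reasoned that tightening two loosely held partners into a cyclic arrangement would carry an entropic cost. From these points the forecaster inferred a figure for the barrier. The forecaster concluded that forming bonds still stretched yet clearly beyond van der Waals contact would place the transition state midway along the path.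

The path runs in one stage. Its saddle point has a single imaginary frequency of 442i cm-1. In that motion, C2-C3 makes up 51% of the stretching of the two forming bonds in the imaginary mode, and O8-C6 makes up 49% of the stretching of the two forming bonds in the imaginary mode.

Now the geometry of the saddle point. The optimised structure has a C2-C3 distance of 2.21 Å at the transition state. The forecast of 2.15 Å for C2-C3 was 0.06 Å too short, which counts as a hit. The ring closes at a C2-C3 distance of 1.51 Å at the product end of the path. The new bond to oxygen comes next, with an O8-C6 distance of 2.19 Å at the transition state. For this carbon-oxygen contact, the forecast of 2.35 Å for O8-C6 was 0.16 Å too long. The ring settles at an O8-C6 distance of 1.34 Å at the product end of the path.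

The energies come after the geometry. What follows is free energy (low modes after Grimme, 1 atm) at ωB97M-V/def2-TZVP on geometries from B3LYP-D3(BJ)/def2-SVP in the gas phase wherever nothing else is named, with each barrier counted from the complex of the two partners. On the question of what the saddle point costs each partner, the 9.5 kcal/mol of electronic energy to distort partner A, the 10.5 kcal/mol of electronic energy to distort partner B and the electronic interaction energy of -9.2 kcal/mol between them add up to the barrier of 10.8 kcal/mol in electronic energy above the separated molecules at B3LYP-D3(BJ)/def2-SVP in the gas phase. The step itself demands a 24.6 kcal/mol barrier in free energy (low modes after Grimme, 1 atm) above the complex of the two partners at ωB97M-V/def2-TZVP//B3LYP-D3(BJ)/def2-SVP in the gas phase. The blind forecast of 22.0 kcal/mol for the barrier in free energy (low modes after Grimme, 1 atm) above the complex of the two partners at ωB97M-V/def2-TZVP//B3LYP-D3(BJ)/def2-SVP in the gas phase was 2.6 kcal/mol too low. The path closes with a reaction energy of -47.8 kcal/mol in free energy (low modes after Grimme, 1 atm) between the minima at the two ends of the path at ωB97M-V/def2-TZVP//B3LYP-D3(BJ)/def2-SVP in the gas phase.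

What remains is the electronic state of the saddle point. The bond orders are of Wiberg's kind, in the IAO basis and the charges are IAO charges, at B3LYP-D3(BJ)/def2-SVP. Between the partners, the calculation shows a net charge of -0.01 e on partner A at the transition state and a net charge of 0.01 e on partner B at the transition state. The sulfine carbon has -0.37 e on C2 at the reactant end of the path beside -0.27 e on C2 at the transition state. The sulfine oxygen has -0.77 e on O8 at the reactant end of the path beside -0.70 e on O8 at the transition state. The three bonds that stay in place carry a C2-S7 bond order of 1.29, a C3-C6 bond order of 2.47 and an O8-S7 bond order of 1.17. For the two new bonds, the bond order of O8-C6 at the transition state, 0.26, is smaller than that of C2-C3, 0.33. C2-C3 stands at 32% of its change in bond order at the transition state, and O8-C6 stands at 24% of its change in bond order. The two forming bonds have made 28% of their change in bond order on average. The blind forecast that the transition state would be central does not hold: the transition state is early.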